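You asked: from this one molecule, how high is the barrier to the E-alkene, and how high is the barrier to the Z-alkene?

Begin with what hangs on the reacting atoms in `C[CH2:3][C@H:4](C=O)[N+:5](C)(C)[O-:8]`. C4 carries the aldehyde group, one hydrogen and N5. N5 bears two methyl groups and O8, and it has a formal positive charge, while O8 has the formal negative charge. C3 is the neighbour of C4. It bears a methyl group and two hydrogens, and H3 is one of them.

The whole change, written for the E-alkene path, is `C[CH2:3][C@H:4](C=O)[N+:5](C)(C)[O-:8]>>C/[CH:3]=[CH:4]/C=O.C[N:5](C)[OH:8]`. The list of bonds is short. H3 leaves C3 and lands on O8, so the H3-O8 bond forms and the H3-C3 bond breaks. The C4-N5 bond breaks as well, and C3-C4 rises to a double bond. One product is an alkene that still carries the aldehyde group. The other is `C[N:5](C)[OH:8]`, in which O8 now bears the former H3 and N5 keeps its two methyl groups.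

Now the fork. Both paths change the very same bonds, and they differ in the geometry of the new double bond. The E-alkene path leads to `C/[CH:3]=[CH:4]/C=O`, and the Z-alkene path leads to `C/[CH:3]=[CH:4]\C=O`. In the E-alkene, the methyl on C3 and the aldehyde group on C4 stand across the double bond from each other. In the Z-alkene, they stand on the same side of it. In both transition states, the aldehyde carbonyl group is s-trans to the developing C3-C4 double bond.

Before any energy, consider what a forecaster reasoned from the structures alone. The forecaster reasoned that the two paths would differ only in which hydrogen on C3 was taken. The forecaster judged that the conjugation of the new double bond with the carbonyl would be comparable on the two paths and would not tell them apart. On the E-alkene path, the methyl and the aldehyde group should lie on opposite sides of the developing double bond. The forecaster pictured the methyl on the Z-alkene path forced to eclipse the aldehyde group as the double bond flattened. The forecaster argued that rotation could not relieve this contact in a rigid cyclic transition state. The forecaster expected that the E-alkene path would have the lower barrier, and that the Z-alkene path would lie above it by the amount of one eclipsing interaction between a methyl and a formyl group.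

The level is ωB97M-V/def2-TZVP//B3LYP-D3(BJ)/def2-SVP in the gas phase and the energies are given in electronic energy, unless something else is named; a barrier is counted from the reactant at its lowest located minimum. Now the two barriers. The blind forecast that the E-alkene path would have the lower barrier holds: the barrier in electronic energy above the reactant at its lowest located minimum at ωB97M-V/def2-TZVP//B3LYP-D3(BJ)/def2-SVP in the gas phase on the E-alkene path, 23.8 kcal/mol, is lower than that on the Z-alkene path, 25.6 kcal/mol. On the size of the separation, the blind forecast of 2.0 kcal/mol for the gap by which the E-alkene path would lie below the other, both barriers taken in electronic energy above the reactant at its lowest located minimum at ωB97M-V/def2-TZVP//B3LYP-D3(BJ)/def2-SVP in the gas phase, came out 0.2 kcal/mol too large, which counts as a hit. The barrier in electronic energy above the reactant at its lowest located minimum at ωB97M-V/def2-TZVP//B3LYP-D3(BJ)/def2-SVP in the gas phase of the Z-alkene path lies 1.8 kcal/mol above that of the E-alkene path, and the E-alkene path is favoured over the Z-alkene path, of the paths computed.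

Next come the two saddle points themselves. Charges are IAO charges and bond orders are Wiberg bond orders in the IAO basis, at B3LYP-D3(BJ)/def2-SVP. The transition state is central in both paths. Put the two structures next to each other: the two paths are about the same in the H3-O8 distance, the H3-C3 distance, the C4-N5 distance, the charge on H3, the charge on C3, the charge on C4, the charge on N5 and the charge on O8, all at the transition state.

Follow the E-alkene path through its three breaking and forming bonds. Start with H3 and its two partners: H3-C3 and H3-O8 are about equally far along at the E-alkene transition state. Then turn to the nitrogen side: at the E-alkene transition state, H3-O8 is less advanced than C4-N5, and at the E-alkene transition state, H3-C3 is less advanced than C4-N5.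

The Z-alkene path gets the same questions. For H3, H3-C3 and H3-O8 are about equally far along at the Z-alkene transition state. For the nitrogen side, at the Z-alkene transition state, C4-N5 is further along than H3-O8, and at the Z-alkene transition state, H3-C3 is less advanced than C4-N5.

Past the saddle points stand the separated products of each path. The reaction energy in electronic energy between the separate, relaxed molecules of the two sides at ωB97M-V/def2-TZVP//B3LYP-D3(BJ)/def2-SVP in the gas phase on the Z-alkene path, 3.0 kcal/mol, is higher than that on the E-alkene path, -0.5 kcal/mol.

A final comparison returns to the barriers: the barrier in electronic energy above the reactant at its lowest located minimum at B3LYP-D3(BJ)/def2-SVP in the gas phase on the Z-alkene path, 11.9 kcal/mol, is higher than that on the E-alkene path, 10.5 kcal/mol.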